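`FC(F)(F)[C:1]([CH:10]=[C:4]=[O:6])=[O:5].C[C:9](C(F)F)=[O:2]>>C[C@@:9]1(C(F)F)[O:5][C:1](C(F)(F)F)=[CH:10][C:4](=[O:6])[O:2]1`

`c1ccc(O[C:1]([CH:10]=[C:4]=[O:6])=[O:5])cc1.C[C:9](C(F)F)=[O:2]>>C[C@:9]1(C(F)F)[O:5][C:1](Oc2ccccc2)=[CH:10][C:4](=[O:6])[O:2]1`

Taken from left to right as drawn, the one reaction is a [4+2] cycloaddition of an alpha-oxoketene with a carbonyl compound to a 1,3-dioxin-4-one and so is the other.

The single change between the two reactions is the group on C1: a trifluoromethyl group in the trifluoromethyl member, and a phenoxy group, bound through its oxygen, in the phenoxy member. The left-hand side of each reaction holds two molecules. One is the alpha-oxoketene, in which C1 bears the carbonyl oxygen O5 and is joined to C10, and C10 is double-bonded to C4, the ketene carbon that carries O6. The other, common to both members, is a ketone whose carbonyl carbon C9 bears O2, a methyl group and a difluoromethyl group. The right-hand side holds one molecule, with a six-membered ring of the atoms C9, O5, C1, C10, C4 and O2. Two bonds form, O5-C9 and C4-O2, and they close this ring. No pair of atoms bonded on the left-hand side is left unbonded. C1-C10 rises to a double bond. O5-C1, C10-C4 and C9-O2 each drop to a single bond. On both sides the changed group sits directly on C1, an atom whose bonds to O5 and C10 change. Neither forming bond touches C1: O5, one end of O5-C9, is bonded to C1, and C4, one end of C4-O2, is separated from C1 by C10.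

Reactants and products keep their gas-phase structures, and the solvent model is applied to these in a single-point calculation; for both members the reaction energy is taken between the separate, relaxed molecules of the two sides, right-hand side less left-hand side; lower means further towards the negative; at 1.0 kcal/mol or less apart, two reaction energies are too close to call; the reaction energies compared are electronic ones, from the single level B3LYP-D3(BJ)/def2-SVP.

The reaction energies in the gas phase are -30.9 kcal/mol (the trifluoromethyl member) and -21.7 kcal/mol (the phenoxy member): the trifluoromethyl member is lower in reaction energy by 9.2 kcal/mol.

In a conductor-like polarizable continuum model of acetonitrile the trifluoromethyl member shows a reaction energy of -29.1 kcal/mol, the phenoxy member one of -21.0 kcal/mol; the trifluoromethyl member's reaction energy is the lower of the two, by 8.1 kcal/mol.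

On paper, the phenoxy member's reaction forwards and the trifluoromethyl member's backwards add up to an exchange, whose energy is the phenoxy member's reaction energy less the trifluoromethyl member's.

Putting the conductor-like model of acetonitrile in place of the gas phase shifts the trifluoromethyl member's reaction energy by +1.8 kcal/mol and the phenoxy member's by +0.7 kcal/mol: the difference goes from +9.2 kcal/mol to +8.1 kcal/mol, a change of 1.1 kcal/mol.

From 468 reactions of this class 824 pairs were formed and counted: this change of medium shifts a reaction energy by 1.7 kcal/mol and the difference within a pair by 0.5 kcal/mol, median sizes; in eight pairs out of ten the difference changes by at most 1.1 kcal/mol; of 551 pairs with a lower member in the gas phase, that member is still the lower in the conductor-like model of acetonitrile in 502, the other one in 1, and the call is too close in 48; that count includes this pair.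

For a pair of the class that was not counted, estimate the difference in the conductor-like model of acetonitrile by the one in the gas phase; eight times out of ten the two lie within 1.1 kcal/mol; in 502 of the 551 ranked pairs the lower member stays the same; the 0.5 kcal/mol of a difference compares with 1.7 kcal/mol for a reaction energy on its own: at least double; the 1.1 kcal/mol reflects how the differences scatter, not how accurate the continuum model is.

In this pair the difference changes by 1.1 kcal/mol, within the rule's 1.1 kcal/mol; and the trifluoromethyl member keeps the lower reaction energy from the gas phase to the conductor-like model of acetonitrile.

How often such an estimate holds was counted on some computed cases of the class; for further cases it may hold less often.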